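What happens in this step, and what margin do I keep on the barrier of a further step like it?

Start from the drawing, `Cc1oc[n:9][cH:5]1>>Cc1[o+]c[nH:9][c-:5]1`: H5 stands on C5, a methyl group stands on the ring carbon next to C5, and N9, the other neighbour of C5, bears no hydrogen. In this step, as in every member of its class, a hydrogen-nitrogen bond forms and a carbon-hydrogen bond breaks; the members are steps that start from one molecule, all from two public data sets and recomputed here. Membership goes by the changing bonds and by which of them share an atom, not by what else the molecule bears; the largest member has 9 non-hydrogen atoms.

The reactant `Cc1[cH:5][n:9]co1` is an oxazole, a neutral five-membered ring of three carbons, one nitrogen and one oxygen. The ring oxygen joins the methyl-bearing carbon to the third ring carbon, which bears a hydrogen of its own and closes the ring at N9. Both reacting atoms lie in this ring and are bonded directly to each other, and H5 passes between these two neighbours: N9-H5 forms and C5-H5 breaks. In the product `Cc1[c-:5][nH:9]c[o+]1`, N9 now has three neighbours, the former H5 among them. C5 bears no hydrogen, has only its two ring neighbours and is drawn with a formal negative charge, while the ring oxygen is drawn with a formal positive charge. The two formal charges cancel over the molecule.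

Both barriers count from the minimum at the reactant end of the path, at B3LYP-D3(BJ)/def2-SVP in the gas phase, with geometries and harmonic frequencies of that level; in this class one molecule passes through the saddle point. At absolute zero the vibrations still hold energy, the zero-point energy; its change up to the saddle point corrects the electronic barrier. This step's barrier goes from 91.0 kcal/mol in electronic energy to 86.2 kcal/mol with zero-point energy: by -4.8 kcal/mol. Over 197 counted steps of the class: a median correction of -3.7 kcal/mol, -4.3 kcal/mol to -3.2 kcal/mol for four in five; this step's correction lies under that range. The rule to carry over: electronic barrier less 3.7 kcal/mol gives the barrier with zero-point energy, within 0.6 kcal/mol for at least four in five counted steps. For this step the median correction gives 87.3 kcal/mol, the computed barrier 86.2 kcal/mol: a gap of 1.1 kcal/mol, outside the margin.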